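`CC(C)O/[CH:1]=[CH:5]/[CH2:4][S:2][C:6]#[N:3]`

An isopropoxy group sits on C1, which is one end of the double bond C1-C5. C5 is joined to C4, a methylene carbon, and C4 carries sulfur S2. S2 is bonded to C6, and C6 is triple-bonded to N3, so a cyano group stands on the sulfur. The step as drawn is `CC(C)O/[CH:1]=[CH:5]/[CH2:4][S:2][C:6]#[N:3]>>CC(C)O[C@H:1]([CH:5]=[CH2:4])[N:3]=[C:6]=[S:2]`. Reading the two sides, N3-C1 forms and S2-C4 breaks. On the right, C1 bears both the isopropoxy group and N3, and C6 stands between N3 and S2. In the drawing C4-C5 and S2-C6 rise to double bonds, C5-C1 drops to a single bond and N3-C6 drops from a triple to a double bond. As drawn, from left to right, this step is a [3,3]-sigmatropic rearrangement of an allylic cyanate or thiocyanate to an isocyanate or isothiocyanate.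

From the structures one would expect the isopropoxy group on C1 to be the decisive substituent. The forecaster reasoned that an oxygen lone pair on C1 should stabilize positive charge at that carbon. It reasoned that the fragment C1-C5-C4 could then tolerate losing its bond to sulfur before the nitrogen had arrived. S2-C4 should be stretched at the transition state with N3-C1 still long, and breaking should run ahead of forming. The same stabilization was thought to lower the barrier relative to a thiocyanate lacking the isopropoxy group. The forecaster reasoned that the downhill conversion alone would push the transition state early, but that the loosening of S2-C4 would move the geometry away from the reactant before N3-C1 started to shorten. The forecaster concluded that the transition state would stand midway between the two ends. The forecaster judged that both bond changes would pass through one transition state with no intermediate, so the path would run in one stage.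

Here the level is B3LYP-D3(BJ)/def2-SVP in the gas phase, energies are told in electronic energy and a barrier is measured from the minimum at the reactant end of the path, save where something else is named. By bond order is meant the Wiberg bond order in the IAO basis, by charge the IAO charge. The two bonds to watch along the path are N3-C1 and S2-C4. At 3% of the stretch of the path in which the bonds change, the electronic energy at B3LYP-D3(BJ)/def2-SVP in the gas phase is 3.8 kcal/mol above the minimum at the reactant end of the path, with N3-C1 at 2.87 Å (bond order 0.02), S2-C4 at 2.02 Å (0.79). Look again at N3-C1 and S2-C4: at 50% of that stretch the energy is 10.4 kcal/mol, with N3-C1 at 2.36 Å (bond order 0.16), S2-C4 at 2.76 Å (0.26). At 50% of that stretch the path is not yet at its end: the energy there lies 15.8 kcal/mol above the minimum at the product end of the path. The step has a -5.4 kcal/mol reaction energy at B3LYP-D3(BJ)/def2-SVP in the gas phase, in electronic energy, between the minima at the two ends of the path.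

How high is the climb? The calculation gives a barrier of 18.0 kcal/mol at ωB97M-V/def2-TZVP//B3LYP-D3(BJ)/def2-SVP in the gas phase, in electronic energy, above the minimum at the reactant end of the path. The profile of the path itself has a barrier of 10.8 kcal/mol at B3LYP-D3(BJ)/def2-SVP in the gas phase, in electronic energy, above the minimum at the reactant end of the path. The blind forecast of 22.0 kcal/mol for the barrier in electronic energy above the minimum at the reactant end of the path at B3LYP-D3(BJ)/def2-SVP in the gas phase came out 11.2 kcal/mol too high.

Where does the transition state lie? The transition state is reached at 61% of the stretch of the path in which the bonds change. As to its position, the blind forecast that the transition state would be central holds: early or late is judged here by the bond orders: on average the two forming and breaking bonds have come 54% of their way at the transition state (early under 40%, late over 60%), which makes it central; the place on the way, in per cent of the stretch, is a second measure.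

Do N3-C1 and S2-C4 change together or one after the other? The blind forecast that S2-C4 would change before N3-C1 along the path holds: along the path N3-C1 lags behind S2-C4. In detail, S2-C4 reaches half of its change at 30% of the stretch of the path in which the bonds change, and N3-C1 reaches half of its change at 75% of that stretch. The blind forecast that the path would run in one stage holds: the path has a single stage.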